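The first reaction is drawn as `O[N:7]([N:11]=[O:9])[CH2:4][CH3:13]>>O[N:7]=[CH2:4].[O:9]=[N:11][CH3:13]`, and the second reaction as `C[O:3][C@H:5](CCO)[CH3:2]>>C[O+:3]=[C-:5]CCO.[CH4:2]`. For the breakup of the ethyl nitroso hydroxylamine into two small nitrogen compounds and the loss of methane from the methoxy alcohol, which barrier stands the higher, and does the gap between them stay the same from electronic energy to free energy?

Take the first reaction from its left side. The reactant is an open-chain molecule of six heavy atoms: two carbons, two nitrogens and two oxygens. At its centre stands N7, which carries three groups: an ethyl group through C4, a hydroxyl group, and a nitroso group through N11. The nitroso group is N11 double-bonded to O9. The ethyl group consists of the methylene carbon C4 and the methyl carbon C13. C4 bears two hydrogens, C13 bears three, and the hydroxyl oxygen bears one. That makes six bonds to hydrogen. No ring is drawn, and no atom carries a formal charge.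

The right side shows two molecules. One is formaldoxime, with C4 double-bonded to N7 and the hydroxyl group still on N7. The other is nitrosomethane, with C13 now on N11 and O9 still double-bonded to N11. Reading the connections across the arrow gives the changes, all in the same step. C13-N11 forms. C4-C13 breaks. N7-N11 breaks. C4-N7 rises to a double bond. The bond between N11 and O9 is drawn double on both sides of the arrow. The methyl carbon C13 has moved from C4 to N11, and N11 has parted from N7, taking O9 with it. C13 takes its three hydrogens along, C4 keeps its two, and the hydroxyl oxygen keeps its one, so every hydrogen stays on the atom that carried it on the left side. At the transition state, four of the five named atoms form a ring, and N11-O9, a bond that changes only in its computed order, lies outside it.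

The second reaction starts from a methoxy alcohol, an open chain of seven heavy atoms: five carbons and two oxygens. Its backbone runs from the methyl carbon C2 through C5 and two methylene groups to a terminal hydroxyl group. C5 carries four different groups: the methoxy group through O3, the hydrogen H5, the methyl carbon C2, and the hydroxyethyl chain. The drawing fixes the configuration at C5. The hydrogens stand three on the methoxy carbon, one on C5, three on C2, two on each methylene carbon and one on the hydroxyl oxygen. That makes twelve bonds to hydrogen. No ring is drawn here either, and no atom carries a formal charge.

The right side again shows two molecules. One is methane, made of C2 and H5 with the three hydrogens that C2 already had. The other keeps the methoxy methyl on O3 and the hydroxyethyl chain on C5, with O3 double-bonded to C5, a positive formal charge on O3 and a negative formal charge on C5. C2-H5 forms. C5-H5 breaks. C5-C2 breaks. O3-C5 rises to a double bond. Where C5 had four neighbours on the left side, it has two on the right, and the configuration drawn there is gone. H5 is the one hydrogen that changes its atom: it goes from C5 to C2, and the other eleven stay where they were. At the transition state, three of the four named atoms form a ring, and a bond that changes lies outside it.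

The two drawings share several features. In each, one molecule goes to two, one bond forms and two bonds break. In each, one of the breaking bonds joins a methyl carbon to a carbon that bears a heteroatom, and that second carbon ends double-bonded to the heteroatom. They part in what the methyl carbon meets: a nitrogen in the first reaction, a hydrogen in the second. The other breaking bond also differs, joining two nitrogens in the first reaction and a carbon to a hydrogen in the second. The first right side is made of neutral molecules with no formal charges, and the second right side holds a fragment with two opposite formal charges.

Across the two drawings, in the second reaction a hydrogen is among the atoms whose bonds form or break, in the first reaction none is; both start from one molecule and end as more than one; the two are paired because their electronic barriers lie within 5.0 kcal/mol, their heavy atoms within three, they share no molecule and are not of one class.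

All barriers here stand at ωB97M-V/def2-TZVP on geometries from B3LYP-D3(BJ)/def2-SVP in the gas phase; each barrier is counted from the minimum at the reactant end of the path. A frequency calculation at B3LYP-D3(BJ)/def2-SVP gives the zero-point and thermal terms; the temperature is 298.15 K. The first reaction's barrier in kcal/mol: electronic energy 83.1; with zero-point energy 79.5; enthalpy 79.9; free energy (harmonic, 1 atm) 79.5; free energy (low modes after Grimme, 1 M) 79.4. From electronic energy to free energy, the second reaction's barrier in kcal/mol reads 88.1 (electronic energy), 82.7 (zero-point energy added), 83.3 (enthalpy), 82.0 (free energy, harmonic, 1 atm), 81.9 (free energy, low modes after Grimme, 1 M).

Each drawing has one species on the left of its arrow and two on the right. A move of the standard state from 1 atm to 1 M changes neither free-energy barrier: one species goes in and one saddle point comes out in each reaction. Apart from the standard state, the last step moves the first reaction's barrier by about -0.2 and the second's by about -0.1 kcal/mol: the low modes' treatment after Grimme.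

In electronic energy the second reaction's barrier is the higher by 5.0 kcal/mol, in free energy (low modes after Grimme, 1 M) by 2.5 kcal/mol: the gap has shrunk by 2.5 kcal/mol. Step by step, the first reaction's barrier less the second's changes by +1.8 with zero-point energy, by -0.2 on the way to enthalpy, by +0.9 on the way to free energy and by 0.0 kcal/mol in the last step: together +2.5 kcal/mol, from -5.0 kcal/mol in electronic energy to -2.5 kcal/mol in free energy (low modes after Grimme, 1 M); a plus raises the first reaction's barrier against the second's. The largest of the four parts is that of zero-point energy; among pairs of this kind (a hydrogen at the changing bonds in one reaction alone; both from one molecule to more than one) drawn as this one is, computed alike, in which one step leads at all, it is that step in 81 of every 100. Adding zero-point energy moves the second reaction's barrier by -5.4 and the first reaction's by -3.6 kcal/mol: the second reaction's step is the lower by 1.8 kcal/mol.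

C5-H5, which breaks in the second reaction, sits on the carbon that also bears O3 and C2. Above 2,500 cm-1 the first reaction has six modes in the reactant and six at the saddle point, the second twelve and eleven; in both the first count equals the number of bonds to hydrogen atoms; C5-H5, the one bond to hydrogen that breaks in the second reaction, stands beside one such mode that is missing at its saddle point; the first reaction has no bond to hydrogen that breaks and keeps every such mode. Both reactants carry their hydrogens on carbon and on one hydroxyl oxygen, and of the two zero-point steps the modes above 2,500 cm-1 give +1.2 in the first reaction and -3.8 kcal/mol in the second, 5.0 kcal/mol apart, the lower in the second reaction; all other modes together give -4.8 in the first and -1.6 kcal/mol in the second. The methane of the second reaction takes its fourth hydrogen from C5, and in this pair, as in 82 of 100 of its kind, the lower zero-point step is that of the reaction with a hydrogen among the atoms whose bonds form or break; here every pair of the kind is counted, whichever step leads, and only the two zero-point steps are compared. The modes above 2,500 cm-1 are the stretches of the bonds to hydrogen; in the second reaction the hydrogen whose bond breaks has no such stretch at the saddle point, and that stretch's zero-point energy comes off the barrier; the modes above 2,500 cm-1 put 5.0 kcal/mol between the two zero-point steps, and all other modes together take back 3.2 kcal/mol of it.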